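Which bonds change, and between which atoms, in the step `O[CH:9]=[CH2:1].N[CH:7](N)[CH:4](N)N>>N[C:7](N)=[C:4](N)N.O[CH2:9][CH3:1]`? The bonds change in a ring of six reacting atoms at the saddle point, made up of C9, C1, H7, C7, C4 and H4. In this step two carbon-hydrogen bonds form, two carbon-hydrogen bonds break, a carbon-carbon single bond becomes a double bond and a carbon-carbon double bond becomes a single bond; the steps of its class, steps that start from two molecules, taken from a public data set and computed anew, all share this pattern of bonds between the same elements. Membership goes by the changing bonds and by which of them share an atom, not by what else the molecules bear; the largest member has 10 non-hydrogen atoms. Ethenol, `O[CH:9]=[CH2:1]`, is a two-carbon chain joined by the double bond C9-C1. C9 bears a hydroxyl group and one hydrogen; C1 is a methylene end with two hydrogens and no heteroatom. Tetraaminoethane, `N[CH:7](N)[CH:4](N)N`, is a two-carbon chain joined by the single bond C4-C7. C4 bears two amino groups and H4; C7 bears two amino groups and H7. Each amino nitrogen is bonded to one carbon and two hydrogens. Both molecules are neutral as drawn, and neither contains a ring. H4-C4 breaks and C9-H4 forms, which puts H4 on the carbon with the hydroxyl group. H7-C7 breaks and C1-H7 forms, which puts H7 on the methylene end. C9-C1 drops to a single bond, and C4-C7 rises to a double bond. The products are tetraaminoethene, `N[C:7](N)=[C:4](N)N`, whose new double bond has two amino groups at each end, and ethanol, `O[CH2:9][CH3:1]`, in which C9 now bears the former H4 and C1 now bears the former H7 as its third hydrogen. In this class two molecules meet at the saddle point; its barriers here are measured from the separated molecules, at B3LYP-D3(BJ)/def2-SVP, on that level's own geometries and harmonic frequencies, each gas ideal at 1 atm, 298.15 K. A Gibbs free energy of activation adds to the electronic barrier the changes in zero-point energy, thermal enthalpy and, times minus the temperature, entropy. +9.1 kcal/mol: that is the correction of this step, whose barrier is 43.0 kcal/mol in electronic energy and 52.1 kcal/mol in free energy. At the saddle point the two partners travel and tumble as one body; the free motion that is lost shows in the entropy term, +13.0 kcal/mol by itself. In the 74 steps counted for this class the median correction is +8.1 kcal/mol, four in five from +7.2 kcal/mol to +9.0 kcal/mol; this step's correction lies over that range. With only the electronic barrier of a further step in hand: add 8.1 kcal/mol, keep 0.9 kcal/mol as margin; at least four of five counted steps lay inside. Tried on this step: 43.0 kcal/mol and 8.1 kcal/mol add up to 51.1 kcal/mol; the calculation gives 52.1 kcal/mol: 1.0 kcal/mol off, outside the margin. On the same geometries the more reliable ωB97M-V/def2-TZVP gives this step an electronic barrier of 57.3 kcal/mol.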